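Question: follow the step `F[C:2]Cl.c1ccc([SiH3:9])cc1>>F[C@@H:2](Cl)[SiH2:9]c1ccccc1` along its path from the reactant end and state the height of its barrier.

Answer: the reactant end holds two partners. The reacting atoms are C2 on the one partner, Si9 and H9 on the other. One partner, `F[C:2]Cl`, is a carbon, C2, that carries one fluorine and one chlorine and no hydrogen. The other partner, `c1ccc([SiH3:9])cc1`, has a benzene ring of six carbons. That ring bears one silicon, Si9, and Si9 carries three hydrogens, of which H9 is one. The drawn product, `F[C@@H:2](Cl)[SiH2:9]c1ccccc1`, has C2 joined to fluorine, chlorine, H9 and Si9, while Si9 keeps the ring and two hydrogens. That product has one carbon, C2, that carries four different groups. On the two sides of the arrow the carbon-fluorine bond, the carbon-chlorine bond and the ring stay as drawn. The changes are these: C2-Si9 forms, C2-H9 forms and Si9-H9 breaks. H9 therefore passes from Si9 to C2, and C2 and Si9 end up joined. As drawn, from left to right, this step is an insertion of a singlet carbene into the Si-H bond of a hydrosilane.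

For what comes, here the level is B3LYP-D3(BJ)/def2-SVP in the gas phase, energies are told in electronic energy and a barrier is measured from the complex of the two partners, save where something else is named. Likewise, by bond order is meant the Wiberg bond order in the IAO basis, by charge the IAO charge. Along the path the bonds change in one stage.

The atoms to look at on the climb are C2, Si9 and H9. At 25% of the stretch of the path in which the bonds change, the electronic energy at B3LYP-D3(BJ)/def2-SVP in the gas phase is 5.0 kcal/mol above the complex of the two partners, with C2-Si9 at 2.66 Å (bond order 0.14), C2-H9 at 2.29 Å (0.07), Si9-H9 at 1.50 Å (0.87).

Where does the transition state lie? The transition state comes at 65% of the stretch of the path in which the bonds change. How far have the three bonds changed at that point, by bond order? The three forming and breaking bonds have made 38% of their change in bond order at the transition state, on average: by that measure (under 40% early, over 60% late) it is early; where it lies on the way, in per cent of the stretch, is another measure. How high is the barrier? The step has a barrier that comes to 8.0 kcal/mol in electronic energy above the complex of the two partners at B3LYP-D3(BJ)/def2-SVP in the gas phase. Right beside it stands a barrier that comes to 8.2 kcal/mol in electronic energy above the complex of the two partners at ωB97M-V/def2-TZVP//B3LYP-D3(BJ)/def2-SVP in the gas phase.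

The three bonds to read at the saddle point are C2-Si9, C2-H9 and Si9-H9. At 65% of the stretch of the path in which the bonds change, the electronic energy at B3LYP-D3(BJ)/def2-SVP in the gas phase is 8.0 kcal/mol above the complex of the two partners, with C2-Si9 at 2.19 Å (bond order 0.42), C2-H9 at 1.83 Å (0.29), Si9-H9 at 1.56 Å (0.63). The path goes on beyond the point at 65% of that stretch: the energy there is still 73.6 kcal/mol above the minimum at the product end of the path. The calculation gives a -65.6 kcal/mol reaction energy in electronic energy between the minima at the two ends of the path at B3LYP-D3(BJ)/def2-SVP in the gas phase.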